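On the left of `C[C:5](C)([C:9]#[CH:7])[O:4][S@@:2](=O)C(F)(F)F>>C[C:5](C)=[C:9]=[CH:7][S@:2](=O)(C(F)(F)F)=[O:4]`, C5 carries two methyl groups, the alkyne by way of C9, and the oxygen O4. The alkyne ends in C7, a carbon with one hydrogen on it. O4 leads on to the sulfur S2, which also holds a second oxygen and a trifluoromethyl group. On the right, the same sulfur is bonded to C7 and holds the trifluoromethyl group and both oxygens, each drawn double. The two methyl groups stay on C5, which is now one end of an allene running through C9 to C7.

Reading across the arrow, C7-S2 forms and C5-O4 breaks. C9-C5 rises to a double bond, and so does O4-S2. C7-C9 is drawn triple on the left and double on the right. The step drawn here, read from left to right, is a [2,3] rearrangement of a propargyl sulfinate to an allenyl sulfone.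

Anyone planning to use this step has plain questions. How high is the barrier? Does the product end up under the starting sulfinate or over it? And how much do those two answers depend on the level of theory?

The saddle point and the minima on both sides were optimised at B3LYP-D3(BJ)/def2-SVP. At the saddle point, the reacting atoms C7, C9, C5, O4 and S2 form a ring of five atoms. Every other level here is a single point on those geometries.

Here the level is B3LYP-D3(BJ)/def2-SVP in the gas phase, energies are told in electronic energy and a barrier is measured from the reactant at its lowest located minimum, save where something else is named. The step carries a barrier of 29.1 kcal/mol above the reactant at its lowest located minimum, in electronic energy at B3LYP-D3(BJ)/def2-SVP in the gas phase. The next single point brings a barrier of 26.1 kcal/mol above the reactant at its lowest located minimum, in electronic energy at B3LYP-D3(BJ)/6-31G(d)//B3LYP-D3(BJ)/def2-SVP in the gas phase. Two further single points complete the set. One has a barrier of 36.1 kcal/mol above the reactant at its lowest located minimum, in electronic energy at M06-2X/6-311+G(d,p)//B3LYP-D3(BJ)/def2-SVP in the gas phase. The other has a barrier of 32.3 kcal/mol above the reactant at its lowest located minimum, in electronic energy at M06-2X/def2-TZVP//B3LYP-D3(BJ)/def2-SVP in the gas phase.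

Now the balance between the two ends of the step. For the pair of minima, the calculation has a reaction energy that comes to -1.8 kcal/mol between the reactant and the product, each at its lowest located minimum, in electronic energy at B3LYP-D3(BJ)/def2-SVP in the gas phase. The next single point carries a reaction energy that comes to -7.2 kcal/mol between the reactant and the product, each at its lowest located minimum, in electronic energy at B3LYP-D3(BJ)/6-31G(d)//B3LYP-D3(BJ)/def2-SVP in the gas phase. The third level carries a reaction energy that comes to 2.0 kcal/mol between the reactant and the product, each at its lowest located minimum, in electronic energy at M06-2X/6-311+G(d,p)//B3LYP-D3(BJ)/def2-SVP in the gas phase. The fourth carries a reaction energy that comes to -10.1 kcal/mol between the reactant and the product, each at its lowest located minimum, in electronic energy at M06-2X/def2-TZVP//B3LYP-D3(BJ)/def2-SVP in the gas phase.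

That leaves the gaps in the barrier, each counted against the level of the geometry, in the same order. For the first single point, going from B3LYP-D3(BJ)/def2-SVP to B3LYP-D3(BJ)/6-31G(d)//B3LYP-D3(BJ)/def2-SVP, in electronic energy in the gas phase, lowers the barrier, counted from the reactant at its lowest located minimum, by 3.0 kcal/mol. For the second, going from B3LYP-D3(BJ)/def2-SVP to M06-2X/6-311+G(d,p)//B3LYP-D3(BJ)/def2-SVP, in electronic energy in the gas phase, raises the barrier, counted from the reactant at its lowest located minimum, by 7.0 kcal/mol. For the third, going from B3LYP-D3(BJ)/def2-SVP to M06-2X/def2-TZVP//B3LYP-D3(BJ)/def2-SVP, in electronic energy in the gas phase, raises the barrier, counted from the reactant at its lowest located minimum, by 3.2 kcal/mol.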